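`CC(C)(C)[S@@:1](=[O:5])[S:3][CH2:8]c1cccnc1`

The bonds to be made and broken are H8-O5, H8-C8 and S3-S1, in the labelled reaction `CC(C)(C)[S@@:1](=[O:5])[S:3][CH2:8]c1cccnc1>>CC(C)(C)[S:1][OH:5].c1cncc([CH:8]=[S:3])c1`. The step drawn here, read from left to right, is a syn elimination of a thiosulfinate over five centres, giving a thiocarbonyl compound and a sulfenic acid. The reactant `CC(C)(C)[S@@:1](=[O:5])[S:3][CH2:8]c1cccnc1` is one molecule with a chain of four heavy atoms at its centre: S1 carries the tert-butyl group, a double bond to O5 and a single bond to S3, and S3 is joined to C8. C8 is a methylene carbon bearing H8, a second hydrogen and a pyridine ring, attached at the ring carbon two bonds from the ring nitrogen. S1 is drawn as a stereocentre with a defined configuration. The product side holds two separate molecules. The sulfenic acid `CC(C)(C)[S:1][OH:5]` has S1 bonded to the tert-butyl group and to O5, and O5 bonded to the former H8. The thiocarbonyl compound `[S:3]=[CH:8]c1cccnc1` has C8 bonded to the pyridine ring, to the remaining hydrogen and to S3. H8 passes from C8 to O5, where H8-O5 is the new bond. H8-C8 and S3-S1 are gone. S1-O5 drops to a single bond, and C8-S3 rises to a double bond. Reaction energies are differences between the separate, relaxed molecules of the two sides; all energies are electronic energies in the gas phase; both levels are run on one set of geometries, from B3LYP-D3(BJ)/def2-SVP. This step's reaction energy reads 5.9 kcal/mol at B3LYP/def2-SVP and 14.7 kcal/mol at B3LYP-D3(BJ)/def2-SVP, a shift of +8.8 kcal/mol. For this class (96 counted steps), the median shift is +7.7 kcal/mol and eight of ten fall between +6.2 kcal/mol and +8.9 kcal/mol; among those counted, this step lies inside that span. For a further step of this class, its reaction energy at B3LYP/def2-SVP plus 7.7 kcal/mol stands for the one at B3LYP-D3(BJ)/def2-SVP, allowing 1.5 kcal/mol (how far that span reaches from its median); the margin is on the shift between the two levels alone, not on how accurate either level is. Worked on this step, 5.9 kcal/mol plus 7.7 kcal/mol makes 13.6 kcal/mol, where B3LYP-D3(BJ)/def2-SVP gives 14.7 kcal/mol; the difference, 1.1 kcal/mol, is inside the margin; if the 7.7 kcal/mol is left out, the gap comes to 8.8 kcal/mol.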